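We put on the board what the forecaster saw: `n1c(N)c(c2n1c([O-])cc(n2)CCl)[N+:4](=O)[O-:7].[CH2:3](C=C)[Br:6]>>C(=C)[CH2:3][O:7][N+:4](c1c2n(c([O-])cc(n2)CCl)nc1N)=O.[Br-:6]`. The forecaster pictured O7 attacking C3 from the back side while bromide leaves. The forecaster assumed that the anion's charge lies mainly on the ring oxide. It argued that the fused ring would push part of that charge into the nitro group. The forecaster judged O7 to be a weak, heavily delocalized nucleophile with only a modest share of the charge. The neighbouring vinyl group should help, and bromide should be a good leaving group. The forecaster expected the product to be poorly stabilized and high in energy, with the ring giving up much of its delocalization. The step should be clearly uphill, and the transition state should be late. The forecaster reasoned that this poor nucleophile would need a barrier clearly above that of a good one. A late transition state should have the carbon-bromine bond well stretched, and the forecaster expected the forming carbon-oxygen bond to be fairly advanced.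

Let us go back to the drawing before we look at any numbers. The substrate has a five-membered ring fused to a six-membered ring, and the oxygen on the six-membered ring bears a formal negative charge. N4 bears a formal positive charge and O7 a formal negative one. In the product, O7 is bonded to both N4 and C3, with no formal charge on O7, and bromide stands alone as an anion. The chloromethyl group is the same on both sides.

Now we turn to the calculation. The step is a substitution of halide by an anion. The source of the energies and geometries is a neural network potential, OrbMol v2. Gas-phase free energy (low modes after Grimme, 1 atm and 298 K) is meant, counted from the partners' complex, if nothing else is said.

How high is the climb? The step comes out with a barrier of 28.8 kcal/mol. The blind forecast of 24.0 kcal/mol for the barrier came out 4.8 kcal/mol too low. The barrier belongs to one initial conformer.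

Now let us look at the saddle point itself. GFN2-xTB supplied both the charges and the Wiberg bond orders. There we read a bond order of 0.44 for O7-C3 at the transition state, a bond order of 0.33 for C3-Br6 and a bond order of 1.13 for N4-O7. Between the two partners, the substrate has given up charge at the transition state, and the allyl bromide has taken up charge at the transition state.

Take the carbon-oxygen bond. The product has O7-C3 measuring 1.46 Å at the product end of the path, and the saddle point has O7-C3 measuring 1.85 Å in the transition structure. The guess of 1.98 Å for O7-C3 lay 0.13 Å too long.

Then we come to the bond to bromine. The reactant side has C3-Br6 measuring 1.97 Å at the start of the path, and the saddle point has C3-Br6 measuring 2.67 Å at the saddle. The guess of 2.45 Å for C3-Br6 was 0.22 Å too short. The potential was fitted to ωB97M-V/def2-TZVPD.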